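`[F:5][C:9][F:8].CC(C)(c1ccc(Cl)cc1)[C:1]#[CH:6]`

Notes to self on this one, read straight off the drawing. On one side stands a lone carbon, C9, carrying the two fluorines F5 and F8 and nothing further: two bonds, no hydrogen, no formal charge drawn. On the other side stands a terminal alkyne. C6 is the outer end of the triple bond and carries its one hydrogen. C1 is the inner end, with no hydrogen, and it is attached to a quaternary carbon. That neighbouring carbon bears two methyl groups and a para-chlorophenyl ring, and it has no hydrogen of its own. Written out, the step is `[F:5][C:9][F:8].CC(C)(c1ccc(Cl)cc1)[C:1]#[CH:6]>>CC(C)(c1ccc(Cl)cc1)[C:1]1=[CH:6][C@:9]1([F:5])[F:8]`. As drawn, from left to right, this step is an addition of a singlet carbene to an alkyne (a cyclopropene forms).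

Now the bond changes. Two bonds form, C9-C6 and C9-C1, both from the one carbon C9. C6-C1 drops to a double bond. Nothing leaves: every atom of the two reactants stands in the single product. The two alkyne ends differ, yet C9 is bonded to both of them, so the drawing leaves one constitution and no choice of end. The methyl groups, the aryl ring and its chlorine carry no drawn bond change. What is new in the product `CC(C)([C:1]1=[CH:6][C:9]1([F:5])[F:8])c1ccc(Cl)cc1` is a three-membered ring. C9 is now a ring carbon with four bonds, two of them to fluorine, and its two fluorines are identical, so it is no stereocentre. C1 and C6 are the ring's two alkene carbons.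

Both barriers are electronic energies in the gas phase, counted from the separated molecules, on geometries from B3LYP-D3(BJ)/def2-SVP. The barrier of this step: 10.1 kcal/mol at B3LYP/def2-SVP; 5.7 kcal/mol at B3LYP-D3(BJ)/def2-SVP; the move, -4.4 kcal/mol. The class's own record, 35 steps computed alike: a median move of -4.8 kcal/mol, eight of ten from -5.2 kcal/mol to -4.3 kcal/mol: this step lies inside that span. Add the class's median to a barrier at B3LYP/def2-SVP: in eight of ten or more of these steps the sum lay within 0.5 kcal/mol of the barrier at B3LYP-D3(BJ)/def2-SVP; on a next step of the class allow for as much. On this step itself 10.1 kcal/mol with the median added gives 5.3 kcal/mol, 0.4 kcal/mol from the 5.7 kcal/mol at B3LYP-D3(BJ)/def2-SVP: within that allowance; taken as it is, the barrier at B3LYP/def2-SVP misses that at B3LYP-D3(BJ)/def2-SVP by 4.4 kcal/mol; this step is itself among the 35 steps counted.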